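`[cH:6]1[cH:2][n:3][n:5][cH:8][n:4]1.CC(C)(C)OC(=O)[CH:1]=[CH2:11]`

Two bonds have to be made, C2-C1 and C8-C11, in this reaction: `[cH:6]1[cH:2][n:3][n:5][cH:8][n:4]1.CC(C)(C)OC(=O)[CH:1]=[CH2:11]>>CC(C)(C)OC(=O)[C@@H:1]1[C@H:2]2[CH:6]=[N:4][C@H:8]([N:5]=[N:3]2)[CH2:11]1`. As drawn, from left to right, this step is a Diels-Alder reaction of an azine with an alkene.

On the left stand two molecules. The azine is a triazine, a six-membered ring of three carbons and three nitrogens, with N3 and N5 side by side and C8 between N5 and N4. Each of its three ring carbons, C2, C6 and C8, carries one hydrogen. The alkene is tert-butyl acrylate: C11 is a methylene end, and C1 carries one hydrogen and the ester group, whose single-bonded oxygen holds the tert-butyl group.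

The azine reacts at C2 and C8, which face each other across the ring. C2 has N3 and C6 as neighbours, and C8 has N4 and N5. The ester-bearing carbon C1 ends up on C2, and the methylene end C11 ends up on C8.

On the right stands one molecule, a bicyclic adduct. C2 and C8 are its bridgeheads, linked by three bridges of two atoms each: C6 and N4, N3 and N5, C1 and C11. C1, C2 and C8 are drawn with a defined configuration.

The drawing shows no bond lost outright. The C1-C11 double bond drops to a single bond. In the azine ring, C2-N3, N5-C8, C6-C2 and C8-N4 each drop to a single bond, while N3-N5 rises to a double bond and C6-N4 rises to a double bond.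

All energies are electronic energies in the gas phase; one set of geometries, optimised at B3LYP-D3(BJ)/def2-SVP, serves both levels; by reaction energy is meant the difference between the separate, relaxed molecules of the two sides. From B3LYP/def2-SVP to B3LYP-D3(BJ)/def2-SVP this step's reaction energy goes from -6.9 kcal/mol to -15.8 kcal/mol; the shift is -8.9 kcal/mol. Over 586 counted steps of this class, shifts run from -12.3 kcal/mol to -8.6 kcal/mol in eight cases of ten, with a median of -10.4 kcal/mol; this step is among those counted and lies inside that span. Given a further step of the class, the estimate of the reaction energy at B3LYP-D3(BJ)/def2-SVP is the value at B3LYP/def2-SVP less 10.4 kcal/mol; the margin is 1.9 kcal/mol (how far the span above reaches from its median); that margin is on the change of level alone. This step by the rule: -6.9 kcal/mol less 10.4 kcal/mol comes to -17.3 kcal/mol; the value computed at B3LYP-D3(BJ)/def2-SVP is -15.8 kcal/mol, 1.5 kcal/mol away, inside the margin.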